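`C1CC1[C:3]#[N+:1][O-:7].COC[CH:8]=[S:6]`

Both reactions use the same sulfur partner, `COC[CH:8]=[S:6]`, with a double bond between C8 and S6 and a methoxymethyl arm on C8. Both also use the same reacting chain of three atoms on the other partner: carbon C3, nitrogen N1 and oxygen O7, with a plus charge drawn on N1 and a minus charge on O7. The cyclopropyl reaction, atom by atom, runs `C1CC1[C:3]#[N+:1][O-:7].COC[CH:8]=[S:6]>>COC[C@@H:8]1[O:7][N:1]=[C:3](C2CC2)[S:6]1`. Two bonds form: C3-S6 and O7-C8. The result is a ring of five atoms: O7, N1, C3, S6 and C8. In the drawing, S6-C8 drops to a single bond, C3-N1 drops to a double bond, and the charges on N1 and O7 are gone.

The second reaction swaps one thing. The partner `[O-:7][N+:1]#[C:3]C1CC1` gives way to `N#C[C:3]#[N+:1][O-:7]`, and the product is `COC[C@@H:8]1[O:7][N:1]=[C:3](C#N)[S:6]1`. The cyclopropyl ring on C3 becomes a cyano group. The group that varies sits directly on C3, and C3 is one of the atoms that gains a new bond.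

For anyone planning this ring closure, three things are open. How high is the barrier for each member? Does the new group change the bond at its own carbon, C3-S6, or the bond at the other end, O7-C8? And how evenly do the two bonds grow?

Start with the energies, where unless something else is named, barriers are counted from the separated molecules and given in electronic energy, in the gas phase, at ωB97M-V/def2-TZVP//B3LYP-D3(BJ)/def2-SVP. In the calculation, going from the cyclopropyl member to the cyano member raises the barrier in electronic energy above the separated molecules at ωB97M-V/def2-TZVP//B3LYP-D3(BJ)/def2-SVP in the gas phase by 5.1 kcal/mol, from 0.8 kcal/mol to 5.9 kcal/mol.

That gap is the thing to trace through the two transition states. For how far each bond has come, bond orders are Wiberg bond orders in the IAO basis, at B3LYP-D3(BJ)/def2-SVP.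

The varied group stands on C3. The next bond to ask about is C3-S6. Across the pair, C3-S6 at the transition state of the cyclopropyl member, 2.49 Å, is longer than that bond at the transition state of the cyano member, 2.45 Å. The other new bond closes at the other end of the chain, between O7 and the sulfur partner's carbon C8. At that end, O7-C8 at the transition state of the cyano member, 2.41 Å, is longer than that bond at the transition state of the cyclopropyl member, 2.25 Å.

How far have the two bonds come by then? The mean share of their change in bond order that the two forming bonds have made at the transition state of the cyclopropyl member, 25%, and that at the transition state of the cyano member, 23%, are about the same, and the transition state is early in both members. Which of the two bonds has come further in the cyclopropyl member? At the transition state of the cyclopropyl member, O7-C8 and C3-S6 are about equally far along. Then the evenness of the two bonds across the pair: the synchronicity at the transition state of the cyano member, 0.89, is smaller than that at the transition state of the cyclopropyl member, 0.99.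

Where does each reaction end? Both end in the ring, and the reaction energy in electronic energy between the separate, relaxed molecules of the two sides at ωB97M-V/def2-TZVP//B3LYP-D3(BJ)/def2-SVP in the gas phase for the cyclopropyl member, -51.0 kcal/mol, and that for the cyano member, -50.5 kcal/mol, are about the same. The method behind the geometries gives a pair of barriers of its own: the barrier in electronic energy above the separated molecules at B3LYP-D3(BJ)/def2-SVP in the gas phase for the cyclopropyl member, -3.3 kcal/mol, is lower than that for the cyano member, 3.1 kcal/mol.

Which distance at the transition state goes with the barrier in this pair?

In this pair the lower barrier in electronic energy above the separated molecules at ωB97M-V/def2-TZVP//B3LYP-D3(BJ)/def2-SVP in the gas phase goes with the shorter O7-C8 distance at the transition state.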